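`C/[CH:9]=[N+:7](/C)[O-:1].FC(F)(F)OC[C:6]#[CH:8]>>C[C@H:9]1[N:7](C)[O:1][C:6](COC(F)(F)F)=[CH:8]1`

`C=C/[CH:9]=[N+:7](/C)[O-:1].FC(F)(F)OC[C:6]#[CH:8]>>C=C[C@@H:9]1[N:7](C)[O:1][C:6](COC(F)(F)F)=[CH:8]1`

The two reactions shown share their class: either one, taken from left to right as drawn, is a 1,3-dipolar cycloaddition of a nitrone to an alkyne.

Same in the methyl member and the vinyl member: the alkyne on the left-hand side, with the triple bond C8-C6, a hydrogen on C8, and on C6 a methylene group that leads through an oxygen to a trifluoromethyl group. Also the same is the nitrone's reacting part: C9 double-bonded to N7, and N7 carrying a positive charge, a methyl group and O1, which carries a negative charge. Each left-hand side holds these two separate molecules; each right-hand side holds one molecule, with a five-membered ring of O1, N7, C9, C8 and C6.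

The right-hand side has two new bonds, C9-C8 and O1-C6. No bond between labelled atoms is gone outright. C9-N7 drops to a single bond, C8-C6 is a double bond on the right, and the two formal charges are gone.

The one group changed is the substituent on C9: a methyl group in the methyl member, a vinyl group in the vinyl member. On the left-hand side it sits directly on C9, an atom whose bonds change. On the right-hand side it sits on that same C9, now a ring atom bonded to N7 and C8.

The same structures, optimised at B3LYP-D3(BJ)/def2-SVP, are used for both kinds of energy, and the harmonic frequencies come from that level; reaction energies are ranked with their signs, the more negative being the lower, and not ranked at 1.0 kcal/mol or less apart; the reaction energies compared come from the single level B3LYP-D3(BJ)/def2-SVP, for the gas phase; right-hand side less left-hand side, taken between the separate, relaxed molecules of the two sides: that is either member's reaction energy; in the free energies the temperature is 298.15 K and each molecule is an ideal gas at 1 atm; a product that is one molecule has less free motion than the two reactants had, and only the free energy counts that loss of entropy.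

The methyl member's reaction energy in electronic energy amounts to -51.0 kcal/mol, the vinyl member's to -45.4 kcal/mol, so that the methyl member lies 5.6 kcal/mol lower.

The methyl member has a reaction energy of -33.5 kcal/mol in free energy, the vinyl member one of -28.9 kcal/mol; the difference comes to 4.6 kcal/mol, and the lower value belongs to the methyl member.

The difference, the vinyl member's reaction energy less the methyl member's, is itself a reaction energy: that of a formal exchange, the vinyl member's reaction run forwards and the methyl member's run backwards.

Between electronic energy and free energy the shifts in reaction energy are +17.5 kcal/mol for the methyl member, +16.5 kcal/mol for the vinyl member; the difference reads +5.6 kcal/mol in electronic energy and +4.6 kcal/mol in free energy and so changes by 1.0 kcal/mol.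

The count for this class covers 299 pairs built from 305 reactions: 0.5 kcal/mol is the median size of a difference's change, 16.8 kcal/mol that of a reaction energy's shift; in eight pairs out of ten the change is 1.1 kcal/mol or less; for the 191 pairs that can be ranked in electronic energy, the ranking in free energy is the same in 175, reversed in none and too close to call in 16; that count includes this pair.

On a further pair from this class, estimate the difference in free energy by the one in electronic energy; eight times out of ten the two lie within 1.1 kcal/mol; the lower member stays the lower in 175 of 191 pairs that can be ranked; the 0.5 kcal/mol of a difference compares with 16.8 kcal/mol for a reaction energy on its own: at least double; whether the harmonic treatment is right in itself, these counts do not say.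

This pair: a change of 1.0 kcal/mol in the difference, within the 1.1 kcal/mol that covers eight pairs in ten; the ranking is the same both times: the methyl member lies lower in electronic energy and in free energy.

How often such an estimate holds was counted on some computed cases of the class; for further cases it may hold less often.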